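Exam question: in the step `C[Si](C)(C)C[C@@H:1]1[CH:4]=[CH:6][CH2:7][O:2][S@:9]1=O>>C[Si](C)(C)C/[CH:1]=[CH:4]/[CH:6]=[CH2:7].O=[S:9]=[O:2]`, what are the molecules on the two sides, which bonds change between which atoms, and what separates the step's two reaction energies?

The bonds change in the six-membered ring of the reactant, which runs from S9 through C1, C4, C6, C7 and O2 back to S9. As drawn, from left to right, this step is a retro-hetero-Diels-Alder loss of sulfur dioxide from a sultine to a diene.

The reactant side holds one molecule, the sultine `C[Si](C)(C)C[C@@H:1]1[CH:4]=[CH:6][CH2:7][O:2][S@:9]1=O`. Its ring has a double bond between C4 and C6 and a methylene carbon at C7. S9 is a stereocentre and carries a second oxygen outside the ring, drawn doubly bonded. C1, also a stereocentre, carries one hydrogen and a trimethylsilylmethyl group. The product side holds two molecules: the open-chain diene `[CH2:7]=[CH:6]/[CH:4]=[CH:1]/C[Si](C)(C)C` and sulfur dioxide `O=[S:9]=[O:2]`. C1-S9 breaks and C7-O2 breaks, which opens the ring at two places and frees the sulfur with O2 on it. No atoms that stand apart in the reactant become bonded. C1-C4 rises to a double bond, and C6-C7 rises to a double bond. O2-S9 also rises to a double bond, whereas C4-C6 drops to a single bond. In the diene, C7 is a terminal methylene, and the trimethylsilylmethyl group on C1 is drawn trans across the new C1-C4 double bond. Neither C1 nor S9 remains a stereocentre.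

The class is one in which one molecule becomes two; for both reaction energies the reactant side's energy is taken off the product side's: a difference between the separate, relaxed molecules of the two sides; energies, geometries and harmonic frequencies alike come from B3LYP-D3(BJ)/def2-SVP, gas phase; each species counts as an ideal gas at 1 atm, 298.15 K. This step's reaction energy: 13.3 kcal/mol in electronic energy, -4.0 kcal/mol in free energy; the correction is -17.3 kcal/mol. One molecule ends as two, so vibration has turned into free motion: the entropy term alone comes to -14.7 kcal/mol; the rest of the correction, -2.6 kcal/mol, is zero-point energy and thermal enthalpy. Leaving the class aside and counting all 8,144 computed steps in which one molecule becomes two, none larger than 24 non-hydrogen atoms, the middle one of the corrections is -15.1 kcal/mol; four in five stay between -17.1 kcal/mol and -13.3 kcal/mol; where no class is known, take 15.1 kcal/mol off the electronic reaction energy and keep a margin of 2.0 kcal/mol. That margin comes from the steps counted, most of which lose a small molecule, and does not hold for every class: many steps that split a molecule take off about 18 kcal/mol. Counting this class alone, 326 steps give a median correction of -16.3 kcal/mol, four in five between -17.0 kcal/mol and -15.7 kcal/mol; the step told here stands under that range. The reaction energy in free energy of a further step of this class is estimated by its electronic reaction energy less 16.3 kcal/mol, the margin being 0.7 kcal/mol, as far as that range reaches from the median; neither margin says how accurate a reaction energy is at this level: each measures the spread of the correction. Here the rule by the count of molecules yields -1.8 kcal/mol and the calculation -4.0 kcal/mol: a gap of 2.2 kcal/mol, outside that rule's margin of 2.0 kcal/mol. The class's rule on this step: 13.3 kcal/mol less 16.3 kcal/mol gives -3.0 kcal/mol, 1.0 kcal/mol from the computed -4.0 kcal/mol, outside the class's margin of 0.7 kcal/mol; on this step the class's rule is the closer of the two. Oxidised sulfur needs a larger basis than def2-SVP. B3LYP-D3(BJ)/def2-SVP puts this step's electronic reaction energy too high: on the same geometries ωB97M-V/def2-TZVP gives +6.3 kcal/mol.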